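Which bonds have to be made and broken in `CC(=O)[N-:4][N+:6](C)=[CH2:1].c1csc([C:5]#[CH:9])c1>>CC(=O)[N:4]1[N:6](C)[CH2:1][C:5](c2cccs2)=[CH:9]1`, and what stands at the reacting atoms?

The bonds to be made are C1-C5 and N4-C9. C1-N6 drops to a single bond and C5-C9 drops to a double bond. Both of these pairs of atoms stay bonded, and the drawing has two bonds that form and none that breaks outright.

The step drawn here, read from left to right, is a 1,3-dipolar cycloaddition of an azomethine imine to an alkyne.

On the left stand two molecules. The azomethine imine `[CH2:1]=[N+:6](C)[N-:4]C(C)=O` is an open chain of C1, N6 and N4, with a double bond between C1 and N6. Its N6 carries a formal positive charge and a methyl group, its N4 carries a formal negative charge and an acetyl group, and its C1 is a methylene end with two hydrogens. The alkyne `[CH:9]#[C:5]c1cccs1` is a thiophene ring with a terminal triple bond between C5 and C9: C5 bears the ring and C9 bears one hydrogen.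

On the right stands one neutral molecule, `CC(=O)[N:4]1[CH:9]=[C:5](c2cccs2)[CH2:1][N:6]1C`, a five-membered ring with two neighbouring nitrogens and one carbon-carbon double bond. The new bond C1-C5 joins the methylene end to the alkyne carbon that bears the thiophene ring. The new bond N4-C9 joins the nitrogen that bears the acetyl group to the alkyne carbon that bears hydrogen. Both formal charges of the left side are gone as drawn.

Both reaction energies are differences between the separate, relaxed molecules of the two sides, product side less reactant side; throughout this class two molecules become one; the level is B3LYP-D3(BJ)/def2-SVP in the gas phase, for geometries and harmonic frequencies too. For this step the calculation gives a reaction energy of -66.6 kcal/mol in electronic energy and of -62.2 kcal/mol with zero-point energy: its correction is +4.4 kcal/mol. Every vibration keeps some energy even at absolute zero, its zero-point energy; where two molecules join, part of their translation and rotation turns into new vibrations, which add to the product side's zero-point energy. Taking every class together, over 22,029 computed steps in which two molecules become one, none larger than 28 non-hydrogen atoms, the median correction is +4.5 kcal/mol, four in five from +3.4 kcal/mol to +5.6 kcal/mol; a step of an unknown class can go by this: add 4.5 kcal/mol to its electronic reaction energy, give or take 1.1 kcal/mol. That count is mostly of cycloadditions, though, and a whole class of any kind can lie outside its margin. The 137 steps counted for this class have their median correction at +4.4 kcal/mol, and four in five of the corrections lie between +4.0 kcal/mol and +4.7 kcal/mol; this step's own correction lies inside that range. On a further step of the class the estimate of the reaction energy with zero-point energy is its electronic reaction energy plus 4.4 kcal/mol, give or take 0.4 kcal/mol, as far as that range reaches from the median; both margins are on the correction between the two kinds of energy, neither on the level's own error. This step by the coarser rule: -62.1 kcal/mol, against -62.2 kcal/mol from the calculation, a gap of 0.1 kcal/mol, inside that rule's margin of 1.1 kcal/mol. The class's rule on this step: -66.6 kcal/mol plus 4.4 kcal/mol gives -62.2 kcal/mol, which is the computed value to the tenth; the nearer estimate is the class's.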